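Read as drawn, `[CH3:8][OH:4].COc1ccc(/[N:1]=[CH:7]/C)cc1>>[CH2:8]=[O:4].COc1ccc([NH:1][CH2:7]C)cc1` places a hydroxyl group on C8 and a methyl group on C7. The step drawn here, read from left to right, is an uncatalysed transfer of two hydrogens from an alcohol to an imine. The alcohol is methanol: C8 bears H8 and two further hydrogens, and O4 bears H4. The imine has its double bond between C7 and N1. C7 bears one hydrogen beside the methyl group, and N1 bears a benzene ring with a methoxy group para to it. On the product side stand formaldehyde and an amine. Formaldehyde consists of C8, O4 and the two hydrogens left on C8. In the amine, C7 and its methyl group form an ethyl group on N1, C7 carries two hydrogens, the former H8 among them, and N1 carries the former H4. H8-C7 and H4-N1 are the new bonds; H8-C8 and O4-H4 are gone. H8 passes from C8 to C7, and H4 passes from O4 to N1. C8-O4 rises to a double bond, and C7-N1 drops to a single bond. By reaction energy is meant the difference between the separate, relaxed molecules of the two sides; the comparison is of electronic energies in the gas phase; both levels are run on one set of geometries, from B3LYP-D3(BJ)/def2-SVP. At B3LYP-D3(BJ)/def2-SVP this step's reaction energy is -2.2 kcal/mol; at ωB97M-V/def2-TZVP it is 0.4 kcal/mol; that is a shift of +2.6 kcal/mol; so the reaction energy changes sign with the level. Within the class, over 168 counted steps, the same change of level shifts the reaction energy by +1.7 kcal/mol in the median, by +0.2 kcal/mol to +2.8 kcal/mol in eight of ten; among those counted, this step lies inside that span. For a further step of this class, add 1.7 kcal/mol to its reaction energy at B3LYP-D3(BJ)/def2-SVP to estimate the one at ωB97M-V/def2-TZVP, allowing 1.5 kcal/mol (how far that span reaches from its median); what the margin covers is the shift's spread among the counted steps, not the error of either level. Applied to this step, the rule turns -2.2 kcal/mol into -0.5 kcal/mol (plus 1.7 kcal/mol), where ωB97M-V/def2-TZVP gives 0.4 kcal/mol, a gap of 0.9 kcal/mol, inside the margin.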